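Take the first molecule as drawn, `C/[N+:3]([O-:5])=[CH:8]/C1CC1`. N3 carries a methyl group and the positive formal charge, O5 on N3 carries the negative formal charge, and C8, joined to N3 by a double bond, carries a cyclopropyl group and one hydrogen. The second molecule, `FC[C:6]#[CH:4]`, has a triple bond between C6 and C4. C6 carries the fluoromethyl group, while C4 carries only a hydrogen.

Which ends can meet? There are two ways to join C8 and O5 to the triple bond. On the substituted carbon at carbon path, C8-C6 and O5-C4 form: `C/[N+:3]([O-:5])=[CH:8]/C1CC1.FC[C:6]#[CH:4]>>C[N:3]1[O:5][CH:4]=[C:6](CF)[C@@H:8]1C1CC1`. On the substituted carbon at oxygen path, C8-C4 and O5-C6 form: `C/[N+:3]([O-:5])=[CH:8]/C1CC1.FC[C:6]#[CH:4]>>C[N:3]1[O:5][C:6](CF)=[CH:4][C@@H:8]1C1CC1`. Each product as drawn holds a five-membered ring, and in each C8-N3 drops to a single bond and C6-C4 drops to a double bond. The two products differ in where the fluoromethyl group stands.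

Which pairing should be favoured? The forecaster reasoned that bonding C8 to the bare C4 would keep the cyclopropyl and fluoromethyl groups on opposite sides of the forming ring. It argued that the other pairing would force these two groups close to each other at the transition state. The forecaster mistook C8 for the nucleophilic end, which in a nitrone is the oxygen, and reasoned that the substituent would polarise the triple bond and make C4 the better acceptor for C8. It thought that O5, which it wrongly took to be less nucleophilic, would prefer C6. The forecaster judged that the fluoromethyl group would at most weaken this polarisation. The forecaster expected that both effects would point the same way and that the substituted carbon at oxygen path would have the lower barrier.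

What follows is electronic energy at ωB97M-V/def2-TZVP on geometries from B3LYP-D3(BJ)/def2-SVP in the gas phase, with each barrier counted from the separated molecules, wherever nothing else is named. Concerning the two barriers, the blind forecast that the substituted carbon at oxygen path would have the lower barrier does not hold: the barrier in electronic energy above the separated molecules at ωB97M-V/def2-TZVP//B3LYP-D3(BJ)/def2-SVP in the gas phase on the substituted carbon at oxygen path, 10.1 kcal/mol, and that on the substituted carbon at carbon path, 9.5 kcal/mol, are about the same. Set against each other, the barrier in electronic energy above the separated molecules at ωB97M-V/def2-TZVP//B3LYP-D3(BJ)/def2-SVP in the gas phase of the substituted carbon at carbon path and that of the substituted carbon at oxygen path lie 0.6 kcal/mol apart, which counts as about the same. The substituted carbon at carbon path and the substituted carbon at oxygen path lie too close to name a winner.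

How far have the new bonds come when each path reaches its saddle point? By bond order is meant the Wiberg bond order in the IAO basis, at B3LYP-D3(BJ)/def2-SVP. Starting with the pair C8-C6 and O5-C4, C8-C6 has covered 29% of the way to its product bond order at the transition state of the substituted carbon at carbon path, and O5-C4 has covered 32% of the way to its product bond order. Read as a pair, O5-C4 and C8-C6 are about equally far along at the transition state of the substituted carbon at carbon path.

The other pairing of atoms comes next. C8-C4 has covered 36% of the way to its product bond order at the transition state of the substituted carbon at oxygen path, and O5-C6 has covered 27% of the way to its product bond order.

Where do the two transition states stand on their paths? In the calculation, the transition state is early in both paths. Taking the forming bonds as a pair on each path, the mean share of their change in bond order that the two forming bonds have made at the transition state of the substituted carbon at oxygen path, 31%, and that at the transition state of the substituted carbon at carbon path, 31%, are about the same.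

How evenly do the two new bonds share that progress? Here the synchronicity at the transition state of the substituted carbon at carbon path, 0.94, is larger than that at the transition state of the substituted carbon at oxygen path, 0.86.

What of the two products, each set against the separated starting molecules? For this pair, the reaction energy in electronic energy between the separate, relaxed molecules of the two sides at ωB97M-V/def2-TZVP//B3LYP-D3(BJ)/def2-SVP in the gas phase on the substituted carbon at oxygen path, -52.2 kcal/mol, and that on the substituted carbon at carbon path, -52.1 kcal/mol, are about the same.

A final comparison sets the two barriers side by side again: the barrier in electronic energy above the separated molecules at B3LYP-D3(BJ)/def2-SVP in the gas phase on the substituted carbon at oxygen path, 5.4 kcal/mol, is higher than that on the substituted carbon at carbon path, 3.8 kcal/mol.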